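Student: In `C[C:9]#[N+:2][S-:1].CO[C:7]1=[CH:3]CCC1=O>>CO[C@@:7]12C(=O)CC[C@@H:3]1[S:1][N:2]=[C:9]2C`, what has to be made and what has to give way, and how far does the barrier of this step move from one kind of calculation to the other?

Tutor: Start with the two bonds to be made, C9-C7 and S1-C3. Two multiple bonds give way to them: C9-N2 drops to a double bond, and C7-C3 drops to a single bond. The step drawn here, read from left to right, is a 1,3-dipolar cycloaddition of a nitrile sulfide to an alkene.

Now look at each molecule. The nitrile sulfide is `C[C:9]#[N+:2][S-:1]`, an open chain of S1, N2 and C9 with a methyl group on C9. As drawn, N2 carries the formal positive charge, S1 carries the formal negative charge, and C9-N2 is a triple bond. S1 is a terminal atom, bonded to N2 alone.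

The alkene is `CO[C:7]1=[CH:3]CCC1=O`, a five-membered carbocycle. Its ring holds C7, C3, two methylene carbons and a ketone carbon. C7 bears a methoxy group and is bonded directly to the ketone carbon. C3 bears one hydrogen and is bonded to a ring methylene carbon. The two ends of the double bond therefore carry different groups, and the labels say which end meets which atom: C9 meets the methoxy-bearing C7, and S1 meets the hydrogen-bearing C3.

The product is `CO[C@@:7]12C(=O)CC[C@@H:3]1[S:1][N:2]=[C:9]2C`. Its new five-membered ring holds C7, C3, S1, N2 and C9, and it is fused to the cyclopentanone ring along C7-C3. C7 now bears C9 in addition to its methoxy group, and C3 bears S1 and keeps its hydrogen. C9 keeps its methyl group. C7 and C3 are both stereocentres in the product as drawn.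

Barriers from the separated molecules, in electronic energy, in the gas phase, on geometries optimised at B3LYP-D3(BJ)/def2-SVP. 3.9 kcal/mol at B3LYP-D3(BJ)/def2-SVP, 7.8 kcal/mol at B3LYP-D3(BJ)/def2-TZVP: this step's barrier moves by +3.9 kcal/mol between the two. Its class, 462 steps computed alike, has a median of +3.0 kcal/mol for that change, with eight of ten from +2.2 kcal/mol to +4.2 kcal/mol: this step lies inside that span. In eight of ten or more of these steps the class's median, added to the barrier at B3LYP-D3(BJ)/def2-SVP, gave the barrier at B3LYP-D3(BJ)/def2-TZVP to within 1.2 kcal/mol: on a next step of the class computed alike allow for that much. For this step too the sum came within the allowance: 6.9 kcal/mol, 0.9 kcal/mol from its barrier at B3LYP-D3(BJ)/def2-TZVP; without the median added the miss is 3.9 kcal/mol; this step is itself among the 462 steps counted.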